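`C[C:6]1=[C:8](c2ccccc2Cl)[CH2:1]S[CH2:9]1>>C[c:6]1[c:8](-c2ccccc2Cl)[cH:1]s[cH:9]1.[H][H]`

`C[C:6]1=[C:8](c2cccc(C#N)c2)[CH2:1]S[CH2:9]1>>C[c:6]1[c:8](-c2cccc(C#N)c2)[cH:1]s[cH:9]1.[H][H]`

Read from left to right, both reactions drawn here are of one class: each is a loss of dihydrogen from a five-membered ring (a 1,4-elimination across the ring).

Both reactions start from the same dihydrothiophene ring: sulfur is bonded to the two methylene carbons C1 and C9, C1 is bonded to C8, C9 is bonded to C6, and C6 and C8 share the ring's one carbon-carbon double bond. C6 carries a methyl group in both molecules. In the 2-chlorophenyl member and the 3-cyanophenyl member alike, H1-C1 and C9-H9 break and H1-H9 forms. Within the ring, C1-C8 rises to a double bond, C6-C9 rises to a double bond, and C8-C6 drops to a single bond. The group that changes is the aryl substituent on C8. C8 carries no hydrogen; it is bonded directly to C1, one of the two carbons that lose one. In the 2-chlorophenyl member, chlorine stands on the benzene carbon next to the one attached to C8. In the 3-cyanophenyl member, the cyano group stands two positions away from that attachment carbon. Neither the chlorine nor the cyano group is bonded to a reacting atom. The products are dihydrogen and a thiophene that carries the methyl group on C6 and the aryl group on C8.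

The numbers compared are electronic energies at B3LYP-D3(BJ)/def2-SVP; gaps of 1.0 kcal/mol or less are left uncalled; either member's barrier starts from the reactant at its lowest located minimum; the geometries come from the gas phase for both media. In the gas phase, the 2-chlorophenyl member has a barrier of 60.7 kcal/mol and the 3-cyanophenyl member one of 59.3 kcal/mol; the 3-cyanophenyl member's is the lower by 1.4 kcal/mol. The 2-chlorophenyl member's barrier stands at 60.9 kcal/mol and the 3-cyanophenyl member's at 59.6 kcal/mol in a conductor-like polarizable continuum model of toluene: the 3-cyanophenyl member has the lower barrier, by 1.3 kcal/mol. Between the gas phase and the conductor-like model of toluene the two barriers move by +0.2 kcal/mol (the 2-chlorophenyl member) and +0.3 kcal/mol (the 3-cyanophenyl member); the gap between the two, counted as the 3-cyanophenyl member's barrier less the 2-chlorophenyl member's, changes from -1.4 kcal/mol to -1.3 kcal/mol, by 0.1 kcal/mol. Taking the counted pairs of the class together, 245 pairs of 213 reactions, barriers move by 0.3 kcal/mol in the median, gaps by 0.1 kcal/mol, each taken without its sign; in eight of ten pairs the gap moves by 0.1 kcal/mol at most; 72 of the pairs have a gap that is called in the gas phase: in the conductor-like model of toluene the order is kept in 64 of these, turned round in none and too close to call in 8; the count takes in this pair too. As for a further pair of this class, the gap in the conductor-like model of toluene is usually found within 0.1 kcal/mol of the gap in the gas phase; the barriers themselves move at least twice as far: 0.3 kcal/mol in the median against 0.1 kcal/mol; the 0.1 kcal/mol comes from the spread of the gaps' moves and says nothing of the error of the continuum model. The gap of this pair moves by 0.1 kcal/mol, which lies within the 0.1 kcal/mol that covers eight cases of ten; the 3-cyanophenyl member has the lower barrier in the gas phase and in the conductor-like model of toluene alike: the order holds.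

How often such an estimate holds was counted on some computed cases of the class; for further cases it may hold less often.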